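How do the four ways of joining the two molecules in `C/[CH:2]=[CH:8]/[CH:1]=[CH:9]/Cl.Fc1ccc(C[CH:4]=[O:3])cc1>>C[C@@H:2]1[CH:8]=[CH:1][C@H:9](Cl)[C@@H:4](Cc2ccc(F)cc2)[O:3]1` compare?

Let us begin with what sits on the reacting atoms. The diene `C/[CH:2]=[CH:8]/[CH:1]=[CH:9]/Cl` is a chain of C2, C8, C1 and C9, with double bonds C2-C8 and C1-C9. C2 carries a methyl group and C9 carries a chlorine atom, while the inner carbons C8 and C1 carry hydrogen. The aldehyde `Fc1ccc(C[CH:4]=[O:3])cc1` has C4 doubly bonded to O3, and C4 carries a benzyl group with fluorine on its ring.

The two ends of the diene can pair with the two ends of the carbonyl group in two ways. In paths 3 and 4, C9-C4 forms and C2-O3 forms. In paths 1 and 2, C2-C4 forms and C9-O3 forms. Within each pair the bonds are the same and the names differ. The exo path, path 4, ends in `C[C@@H:2]1[CH:8]=[CH:1][C@H:9](Cl)[C@@H:4](Cc2ccc(F)cc2)[O:3]1`, and the endo path, path 3, ends in `C[C@@H:2]1[CH:8]=[CH:1][C@H:9](Cl)[C@H:4](Cc2ccc(F)cc2)[O:3]1`. The endo path, path 1, ends in `C[C@@H:2]1[CH:8]=[CH:1][C@H:9](Cl)[O:3][C@@H:4]1Cc1ccc(F)cc1`, and the exo path, path 2, ends in `C[C@H:2]1[CH:8]=[CH:1][C@@H:9](Cl)[O:3][C@@H:4]1Cc1ccc(F)cc1`. Each product holds a ring of six atoms with oxygen in it. In paths 1 and 2, chlorine and O3 share C9; in paths 3 and 4, C9 is bonded to C4. On every path C1-C8 rises to a double bond, and C9-C1, C8-C2 and C4-O3 each drop to a single bond.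

What should one expect from the structures alone? The forecaster reasoned that the carbon-carbon bond would run ahead of the carbon-oxygen bond. The forecaster expected that the chlorine lone pairs would support positive character at C9, and that oxygen closing there would bring further stabilisation. Paths 1 and 2 should therefore lie below paths 3 and 4. The forecaster judged that the flexible benzyl group would gain nothing from the endo approach, and that the exo approach should be cheaper in both pairs. The forecaster expected that path 2 would have the lowest barrier, then path 1, then path 4, with path 3 the highest.

What follows is electronic energy at ωB97M-V/def2-TZVP on geometries from B3LYP-D3(BJ)/def2-SVP in the gas phase, with each barrier counted from the separated molecules, wherever nothing else is named. On the four barriers, the blind forecast that the barriers would rise in the order path 2, path 1, path 4 and path 3 does not hold: in rising order of the barrier in electronic energy above the separated molecules at ωB97M-V/def2-TZVP//B3LYP-D3(BJ)/def2-SVP in the gas phase: path 3, 19.8 kcal/mol, and path 4, 20.4 kcal/mol, about the same; path 1, 22.7 kcal/mol; path 2, 24.2 kcal/mol.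

Take the pair that shares C9-C4 and C2-O3: the barrier in electronic energy above the separated molecules at ωB97M-V/def2-TZVP//B3LYP-D3(BJ)/def2-SVP in the gas phase of path 3 and that of path 4 lie 0.6 kcal/mol apart, which counts as about the same. Here path 3 and path 4 lie too close to name a winner. Beside path 1, the barrier in electronic energy above the separated molecules at ωB97M-V/def2-TZVP//B3LYP-D3(BJ)/def2-SVP in the gas phase of path 3 lies 2.9 kcal/mol below that of path 1. Beside path 2, the barrier in electronic energy above the separated molecules at ωB97M-V/def2-TZVP//B3LYP-D3(BJ)/def2-SVP in the gas phase of path 3 lies 4.4 kcal/mol below that of path 2. The series as a whole spans a range of 4.4 kcal/mol between the lowest and the highest value of the barrier in electronic energy above the separated molecules at ωB97M-V/def2-TZVP//B3LYP-D3(BJ)/def2-SVP in the gas phase in the series.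

Now to the transition states, where the reacting atoms form a ring of six atoms on every path. The bond orders are of Wiberg's kind, in the IAO basis, at B3LYP-D3(BJ)/def2-SVP. The transition state is central in all four paths.

Take path 4, the one drawn at the start. C9-C4 has covered 47% of the way to its product bond order at the transition state of path 4, and C2-O3 has covered 36% of the way to its product bond order. That saddle point has a synchronicity of 0.87 at the transition state of path 4. Path 3 comes next. C9-C4 has covered 49% of the way to its product bond order at the transition state of path 3, and C2-O3 has covered 36% of the way to its product bond order. Its saddle point has a synchronicity of 0.84 at the transition state of path 3.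

Now the pair in which C2-C4 forms. C2-C4 has covered 53% of the way to its product bond order at the transition state of path 1, and C9-O3 has covered 30% of the way to its product bond order. Put as a plain statement, at the transition state of path 1, C2-C4 is further along than C9-O3. That saddle point has a synchronicity of 0.73 at the transition state of path 1. Path 2 remains. C2-C4 has covered 49% of the way to its product bond order at the transition state of path 2, and C9-O3 has covered 34% of the way to its product bond order. Its saddle point has a synchronicity of 0.81 at the transition state of path 2.

Next come the four products: in rising order of the reaction energy in electronic energy between the separate, relaxed molecules of the two sides at ωB97M-V/def2-TZVP//B3LYP-D3(BJ)/def2-SVP in the gas phase: path 2, -32.1 kcal/mol; path 3, -30.4 kcal/mol, and path 4, -30.3 kcal/mol, about the same; path 1, -27.0 kcal/mol.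

Does the reaction energy go along with the barrier here?

Among the four paths, in three of the five pairs that differ in both, the lower barrier in electronic energy above the separated molecules at ωB97M-V/def2-TZVP//B3LYP-D3(BJ)/def2-SVP in the gas phase goes with the higher reaction energy between the separate, relaxed molecules of the two sides, in the other two with the lower: the two do not go one way together.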